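In `CO/C=[N:9]/[CH2:5][CH3:8]>>COC=[N+:9]=[CH-:5].[CH4:8]`, C8-H5 has to be made, and C5-H5 and C8-C5 have to be broken. This step is classed by the bonds that change in it: a carbon-hydrogen bond forms, a carbon-carbon bond breaks, a carbon-hydrogen bond breaks and a carbon-nitrogen single bond becomes a double bond; the other members are steps that start from one molecule, taken from two public data sets and computed anew, that share this pattern. The sorting looks at the changing bonds and at which of them share an atom, at nothing beyond in the molecule; the members hold up to 10 non-hydrogen atoms.

What does the reactant hold at these atoms? It is one open-chain molecule. N9 carries an ethyl group through its single bond to C5, and C8 is the methyl end of that group. C5 bears two hydrogens, H5 and one other, and C8 bears three. On its other side N9 is double-bonded to an unlabelled carbon, which bears a hydrogen and a methoxy group. As drawn, neither N9 nor C5 has a formal charge.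

Where does H5 end up? It leaves C5 and ends on C8, in the same step in which C8 parts from C5. C8, with four hydrogens, departs as methane, `C`.

What is new in the other product? In `[CH-:5]=[N+:9]=COC`, C5-N9 rises to a double bond, giving N9 a double bond to each of its two neighbours. N9 bears a formal positive charge, and C5 a formal negative charge and one hydrogen.

What shape do the reacting atoms take at the saddle point? In the calculation, three of the four named atoms form a ring there, and the other labelled atom lies outside it.

Electronic energies in the gas phase, barriers from the minimum at the reactant end of the path; both levels on geometries from B3LYP-D3(BJ)/def2-SVP. 80.3 kcal/mol at B3LYP/def2-SVP, 80.4 kcal/mol at B3LYP-D3(BJ)/def2-SVP: this step's barrier moves by +0.1 kcal/mol between the two. The 94 steps of its class computed alike show 0.0 kcal/mol in the median for that change, eight of ten between -0.5 kcal/mol and +0.4 kcal/mol: this step lies inside that span. A small median move, 0.0 kcal/mol: the allowance is what to mind; for a next step of this class computed alike, add the class's median to its barrier at B3LYP/def2-SVP and allow 0.5 kcal/mol either way for the barrier at B3LYP-D3(BJ)/def2-SVP: eight of ten or more of the counted steps lay inside. If nothing is added, this step's barrier at B3LYP/def2-SVP is 0.1 kcal/mol off the one at B3LYP-D3(BJ)/def2-SVP; the sum with the median, 80.3 kcal/mol, is 0.1 kcal/mol off, within the allowance. The 94 steps counted include this step. B3LYP-D3(BJ)/def2-SVP puts this step's barrier too low: on the same geometries ωB97M-V/def2-TZVP gives 87.7 kcal/mol.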